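Dimethoxyboryl member: `Fc1ccc([C:1]#[N+:3][CH2-:5])cc1.COB(OC)[C:2]#[CH:4]>>COB(OC)[C:2]1=[CH:4][C:1](c2ccc(F)cc2)=[N:3][CH2:5]1`

4-fluorophenyl member: `Fc1ccc([C:1]#[N+:3][CH2-:5])cc1.Fc1ccc([C:2]#[CH:4])cc1>>Fc1ccc([C:1]2=[N:3][CH2:5][C:2](c3ccc(F)cc3)=[CH:4]2)cc1`

The two reactions shown share their class: either one, taken from left to right as drawn, is a 1,3-dipolar cycloaddition of a nitrile ylide to an alkyne.

Common to both members is the nitrile ylide on the left: a 4-fluorophenyl ring on C1, C1 triple-bonded to N3, and N3 carrying the positive charge and joined to the methylene end C5, which carries the negative charge. Its partner on the left is a terminal alkyne, with C2 triple-bonded to C4 and a hydrogen on C4. On the right, each member has one neutral molecule built around a five-membered ring. Ring order: C1, N3, C5, C2, C4.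

Two new bonds form in both members, C1-C4 and C5-C2. Nothing in the drawing breaks outright: the C4-C2 triple bond on the left is a double bond on the right, and the triple bond between carbon and nitrogen in the ylide is a double bond on the right as well. The formal charges are gone.

The one change from member to member is the group on C2. The dimethoxyboryl member has a dimethoxyboryl group there, joined through boron; the 4-fluorophenyl member has a 4-fluorophenyl group, joined through a ring carbon. On the left, this group sits directly on an alkyne carbon, one of the atoms whose bonds change. On the right, it sits on the ring atom C2, directly on the new bond C5-C2 and on the double bond to C4.

Neither the kind of energy nor the level changes: each number is an electronic reaction energy at B3LYP-D3(BJ)/def2-SVP; the structures of reactants and products were optimised once, in the gas phase, and both media use them; reaction energies are ranked with their signs, the more negative being the lower, and not ranked at 1.0 kcal/mol or less apart; either member's reaction energy is a difference between the separate, relaxed molecules of the two sides: right-hand side less left-hand side.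

The dimethoxyboryl member has a reaction energy of -89.2 kcal/mol in the gas phase, the 4-fluorophenyl member one of -94.3 kcal/mol; the 4-fluorophenyl member's reaction energy is the lower of the two, by 5.1 kcal/mol.

The dimethoxyboryl member's reaction energy in a conductor-like polarizable continuum model of acetonitrile amounts to -88.0 kcal/mol, the 4-fluorophenyl member's to -94.1 kcal/mol: a difference of 6.1 kcal/mol, and the 4-fluorophenyl member lies lower.

On paper, the 4-fluorophenyl member's reaction forwards and the dimethoxyboryl member's backwards add up to an exchange, whose energy is the 4-fluorophenyl member's reaction energy less the dimethoxyboryl member's.

On going from the gas phase to the conductor-like model of acetonitrile the reaction energy of the dimethoxyboryl member shifts by +1.2 kcal/mol, the one of the 4-fluorophenyl member by +0.2 kcal/mol; the difference reads -5.1 kcal/mol in the gas phase and -6.1 kcal/mol in the conductor-like model of acetonitrile and so changes by 1.0 kcal/mol.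

The count for this class covers 175 pairs built from 187 reactions: a pair's difference changes by a median of 0.3 kcal/mol, against 1.0 kcal/mol for a reaction energy alone, both as sizes; in eight pairs out of ten the change is 0.6 kcal/mol or less; 99 pairs can be ranked in the gas phase, and in the conductor-like model of acetonitrile the ranking is unchanged in 87, reversed in none and lost, as too close, in 12; this pair is part of that count.

If a further pair from the class is to be judged, carry the difference in the gas phase over unchanged; eight times out of ten the difference in the conductor-like model of acetonitrile lies within 0.6 kcal/mol of that; in 87 of the 99 ranked pairs the lower member stays the same; one reaction energy alone shifts by 1.0 kcal/mol in the median, at least double the 0.3 kcal/mol of a difference; what is measured is the change of medium, not the error of the continuum model.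

This pair's own difference changes by 1.0 kcal/mol between the two settings, outside the rule's 0.6 kcal/mol; the ranking is the same both times: the 4-fluorophenyl member lies lower in the gas phase and in the conductor-like model of acetonitrile.

How often such an estimate holds was counted on some computed cases of the class; for further cases it may hold less often.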